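Read as drawn, `c1ccc([N+:5](=[CH2:6])[O-:9])cc1` is a nitrone: N5 carries the phenyl ring and a formal positive charge, C6 is a methylene end doubly bonded to N5, and O9 carries the formal negative charge. The alkene `C/[CH:8]=[CH:1]\C(F)(F)F` has a cis double bond between C8, which bears the methyl group, and C1, which bears the trifluoromethyl group.

The two ends of the dipole, C6 and O9, must each bond to one alkene carbon, and there are two ways to pair them. In one pairing C6-C8 forms and O9-C1 forms, with the methyl-bearing carbon at carbon. That reaction is drawn as `c1ccc([N+:5](=[CH2:6])[O-:9])cc1.C/[CH:8]=[CH:1]\C(F)(F)F>>C[C@@H:8]1[CH2:6][N:5](c2ccccc2)[O:9][C@@H:1]1C(F)(F)F`. In the other pairing C6-C1 forms and O9-C8 forms, with the methyl-bearing carbon at oxygen. That reaction is drawn as `c1ccc([N+:5](=[CH2:6])[O-:9])cc1.C/[CH:8]=[CH:1]\C(F)(F)F>>C[C@@H:8]1[O:9][N:5](c2ccccc2)[CH2:6][C@@H:1]1C(F)(F)F`. On either pairing C8-C1 drops to a single bond and C6-N5 drops to a single bond. Each product is a ring of five atoms with O9 bonded to N5. Each pairing can run through an endo or an exo transition state, named with the methyl group as reference, and that makes four paths. In all four the reacting atoms form a ring of five atoms at the transition state.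

The forecaster reasoned that the trifluoromethyl group on C1 would sit best on the carbon that bonds to oxygen. It thought that a forming carbon-oxygen bond would leave that group more room than a forming carbon-carbon bond, and that the methyl group on C8 would sit comfortably next to C6. It reasoned that O9 would seek C1 as the more electron-deficient carbon, but that premise is probably mistaken, as the trifluoromethyl and methyl groups tend to make C8 the more electron-deficient one. The forecaster expected that the paths with the methyl-bearing carbon at carbon would have clearly lower barriers than the reversed pairing. The forecaster judged that the endo shape would push both alkene groups toward the phenyl ring on N5. The forecaster expected that exo would lie below endo within each pairing by a smaller margin than the gap between pairings.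

Unless the sentence names something else, read every energy as electronic energy at ωB97M-V/def2-TZVP on geometries from B3LYP-D3(BJ)/def2-SVP in the gas phase and every barrier as measured from the separated molecules. The blind forecast that the barriers would rise in the order the exo methyl-bearing carbon at carbon path, the endo methyl-bearing carbon at carbon path, the exo methyl-bearing carbon at oxygen path and the endo methyl-bearing carbon at oxygen path does not hold: in rising order of the barrier in electronic energy above the separated molecules at ωB97M-V/def2-TZVP//B3LYP-D3(BJ)/def2-SVP in the gas phase: the exo methyl-bearing carbon at oxygen path, 5.2 kcal/mol; the endo methyl-bearing carbon at oxygen path, 6.4 kcal/mol; the exo methyl-bearing carbon at carbon path, 8.6 kcal/mol; the endo methyl-bearing carbon at carbon path, 10.1 kcal/mol.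

For the transition states themselves, the bond orders are of Wiberg's kind, in the IAO basis and the charges are IAO charges, at B3LYP-D3(BJ)/def2-SVP. How far have the new bonds come at each saddle point? The transition state is early in all four paths. With the methyl-bearing carbon at carbon in the endo shape, C6-C8 has made 40% of its change in bond order at the transition state of the endo methyl-bearing carbon at carbon path, and O9-C1 has made 29% of its change in bond order. Across the fork in the exo shape, C6-C1 has made 33% of its change in bond order at the transition state of the exo methyl-bearing carbon at oxygen path, and O9-C8 has made 32% of its change in bond order. The calculation adds that C6-C1 and O9-C8 are about equally far along at the transition state of the exo methyl-bearing carbon at oxygen path. Back at carbon in the exo shape, C6-C8 has made 39% of its change in bond order at the transition state of the exo methyl-bearing carbon at carbon path, and O9-C1 has made 29% of its change in bond order. Then the endo shape at oxygen: C6-C1 has made 34% of its change in bond order at the transition state of the endo methyl-bearing carbon at oxygen path, and O9-C8 has made 33% of its change in bond order. For this saddle point, at the transition state of the endo methyl-bearing carbon at oxygen path, C6-C1 and O9-C8 are about equally far along.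

Next come the charges on the alkene carbons at two of these saddle points. The endo shape at carbon has -0.13 e on C8 at the transition state of the endo methyl-bearing carbon at carbon path and -0.16 e on C1. The exo shape at oxygen has -0.26 e on C1 at the transition state of the exo methyl-bearing carbon at oxygen path and -0.03 e on C8.

Now the two oxygen paths, which differ in shape alone. The exo methyl-bearing carbon at oxygen path is favoured over the endo methyl-bearing carbon at oxygen path, of the paths computed, and the barrier in electronic energy above the separated molecules at ωB97M-V/def2-TZVP//B3LYP-D3(BJ)/def2-SVP in the gas phase of the endo methyl-bearing carbon at oxygen path lies 1.2 kcal/mol above that of the exo methyl-bearing carbon at oxygen path. Between the two exo paths, the barrier in electronic energy above the separated molecules at ωB97M-V/def2-TZVP//B3LYP-D3(BJ)/def2-SVP in the gas phase of the exo methyl-bearing carbon at oxygen path lies 3.4 kcal/mol below that of the exo methyl-bearing carbon at carbon path. The whole series shows a range of 4.9 kcal/mol between the lowest and the highest value of the barrier in electronic energy above the separated molecules at ωB97M-V/def2-TZVP//B3LYP-D3(BJ)/def2-SVP in the gas phase in the series.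

The calculation compares the products as well: in rising order of the reaction energy in electronic energy between the separate, relaxed molecules of the two sides at ωB97M-V/def2-TZVP//B3LYP-D3(BJ)/def2-SVP in the gas phase: the exo methyl-bearing carbon at oxygen path, -42.0 kcal/mol; the endo methyl-bearing carbon at oxygen path, -40.7 kcal/mol; the endo methyl-bearing carbon at carbon path, -38.4 kcal/mol, and the exo methyl-bearing carbon at carbon path, -38.4 kcal/mol, about the same. Does the reaction energy go along with the barrier here?

Among the four paths, in every pair that differs in both, the lower barrier in electronic energy above the separated molecules at ωB97M-V/def2-TZVP//B3LYP-D3(BJ)/def2-SVP in the gas phase goes with the lower reaction energy between the separate, relaxed molecules of the two sides; in one further pair the barrier differs though the reaction energy does not.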